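Trust nothing yet; begin with what the drawings alone establish. At the reactant end stand two separate molecules, `c1ccc([N+:6](=[CH2:1])[O-:9])cc1` and `N#CC[CH:8]=[CH2:4]`, and every bond is still as drawn. In the first molecule N6 carries a phenyl ring and a formal positive charge, is doubly bonded to the methylene carbon C1, and is singly bonded to O9, which carries the formal negative charge. In the second molecule C8 and C4 share a double bond. C4 is the terminal methylene carbon, and C8 bears the methylene group that leads to the cyano group.

What has to happen to reach `N#CC[C@H:8]1[CH2:1][N:6](c2ccccc2)[O:9][CH2:4]1`? The product holds a five-membered ring made of C8, C1, N6, O9 and C4. Two bonds are needed to close it: C1-C8 forms, and O9-C4 forms. Inside the ring, C1-N6 drops to a single bond, and C8-C4 drops to a single bond. The whole change reads `c1ccc([N+:6](=[CH2:1])[O-:9])cc1.N#CC[CH:8]=[CH2:4]>>N#CC[C@H:8]1[CH2:1][N:6](c2ccccc2)[O:9][CH2:4]1`. The transition state located for it has the exo shape.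

The drawings stop there, and the open questions start. Is there any resting place between the two ends? Where on the path does the top lie? How far has each new bond come at that top? How high is the top, and does that height depend on the method chosen?

A sceptic wants the terms fixed before accepting any figure. For the bonds, by bond order is meant the Wiberg bond order in the IAO basis, by charge the IAO charge. For the energies, barriers are counted from the complex of the two partners; unless something else is named they are given in electronic energy, in the gas phase, at B3LYP-D3(BJ)/def2-SVP.

On the matter of a resting place, the path runs in one stage. As for the position of the top, the transition state lies at 50% of the stretch of the path in which the bonds change.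

What is there to look at in the molecule at that place? The two gaps that must close, from C1 to C8 and from O9 to C4, and the bond order that each already carries. In the computed path, at 50% of the stretch of the path in which the bonds change the electronic energy at B3LYP-D3(BJ)/def2-SVP in the gas phase is 15.2 kcal/mol above the complex of the two partners, with C1-C8 at 2.20 Å (bond order 0.38), O9-C4 at 2.14 Å (0.33). Does one of the two new bonds stand out there? By the calculation's own count, at the transition state, C1-C8 and O9-C4 are about equally far along. A second check asks where each bond passes the midpoint of its own change: C1-C8 reaches half of its change at 57% of the stretch of the path in which the bonds change, and O9-C4 reaches half of its change at 61% of that stretch. And how does the top rank when the bond changes themselves serve as the yardstick? Here judged by how far the bond changes have come, the transition state is early.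

Now the height. The path's own method yields a barrier of 15.2 kcal/mol in electronic energy above the complex of the two partners at B3LYP-D3(BJ)/def2-SVP in the gas phase. One method is one opinion, and a single-point energy on the same geometry supplies a barrier of 18.2 kcal/mol in electronic energy above the complex of the two partners at ωB97M-V/def2-TZVP//B3LYP-D3(BJ)/def2-SVP in the gas phase.

What remains is the product end. The things to inspect there are again the two ring-closing distances, their bond orders, and the energy counted from the same starting complex. Close to the end of the stretch, at 97% of the stretch of the path in which the bonds change the electronic energy at B3LYP-D3(BJ)/def2-SVP in the gas phase is 15.7 kcal/mol below the complex of the two partners, with C1-C8 at 1.62 Å (bond order 0.93), O9-C4 at 1.62 Å (0.86).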